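Start from `C=[CH:4][C:3](=[O:9])[C:1](N)=[C:8](N)N`. The carbonyl carbon C3 carries the oxygen O9, the vinyl carbon C4 and the alkene carbon C1. C1 bears one amino group and is doubly bonded to C8, which bears two amino groups. The vinyl group thus sits on the carbonyl carbon, two bonds away from C8.

What has to change to reach `C=[CH:4][C:8](N)(N)[C:1](N)=[C:3]=[O:9]`? In the product the vinyl group stands on C8, which now has four single bonds: to C4, to C1 and to its two amino groups. The bond C8-C4 forms and the bond C3-C4 breaks. The bond C1-C8 drops to a single bond, and C3-C1 rises to a double bond. C3 keeps its oxygen and is left with two neighbours only, C1 and O9, each drawn with a double bond. The whole change is `C=[CH:4][C:3](=[O:9])[C:1](N)=[C:8](N)N>>C=[CH:4][C:8](N)(N)[C:1](N)=[C:3]=[O:9]`.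

Which atoms take part at the saddle point? The vinyl carbon C4 passes from C3 to C8 while C1 links the two, so the reacting atoms C4, C3, C1 and C8 form a ring of four atoms at the saddle point.

How high is the climb for this shift of the vinyl group, and how does the answer depend on the level at which the energy is taken? Before any number, the convention: the level is B3LYP-D3(BJ)/def2-SVP in the gas phase and the energies are given in electronic energy, unless something else is named; a barrier is counted from the minimum at the reactant end of the path. The saddle point and the minima on both sides were optimised once, and each further level is an energy evaluation on those structures.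

What do the four levels give for the barrier? According to the calculation, the barrier in electronic energy above the minimum at the reactant end of the path in the gas phase, always with the saddle point and the minima on both sides as optimised at B3LYP-D3(BJ)/def2-SVP, comes to 67.5 kcal/mol at B3LYP-D3(BJ)/def2-SVP, 67.7 kcal/mol at B3LYP/def2-SVP, 69.1 kcal/mol at M06-2X/def2-TZVP and 68.5 kcal/mol at ωB97M-V/def2-TZVP.

What is the energy of the product end against the reactant end? At the level of the geometries the calculation gives a 30.1 kcal/mol reaction energy in electronic energy between the minima at the two ends of the path at B3LYP-D3(BJ)/def2-SVP in the gas phase. With the dispersion term left out it gives a 30.4 kcal/mol reaction energy in electronic energy between the minima at the two ends of the path at B3LYP/def2-SVP//B3LYP-D3(BJ)/def2-SVP in the gas phase. Next comes a 25.2 kcal/mol reaction energy in electronic energy between the minima at the two ends of the path at M06-2X/def2-TZVP//B3LYP-D3(BJ)/def2-SVP in the gas phase. The fourth value is a 25.1 kcal/mol reaction energy in electronic energy between the minima at the two ends of the path at ωB97M-V/def2-TZVP//B3LYP-D3(BJ)/def2-SVP in the gas phase.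

What does the dispersion term do to the barrier? The calculation finds that at B3LYP-D3(BJ)/def2-SVP, in electronic energy, the D3(BJ) dispersion term moves the barrier, counted from the minimum at the reactant end of the path, by 0.2 kcal/mol, which counts as about the same.

What happens to the barrier on passing to the two other levels? For one of them, going from B3LYP-D3(BJ)/def2-SVP to M06-2X/def2-TZVP//B3LYP-D3(BJ)/def2-SVP, in electronic energy in the gas phase, raises the barrier, counted from the minimum at the reactant end of the path, by 1.6 kcal/mol. For the other, going from B3LYP-D3(BJ)/def2-SVP to ωB97M-V/def2-TZVP//B3LYP-D3(BJ)/def2-SVP, in electronic energy in the gas phase, moves the barrier, counted from the minimum at the reactant end of the path, by 1.0 kcal/mol, which counts as about the same.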